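You have the step in front of you as drawn: `CO/[CH:9]=[CH:3]/[CH2:8][B:7](OC)OC.FC[CH:2]=[O:4]>>CO[C@@H:9]([CH:3]=[CH2:8])[C@H:2](CF)[O:4][B:7](OC)OC`. The step drawn here, read from left to right, is an allylboration of an aldehyde.

What sits on the reacting atoms on the left? Start with the boron compound. C9 carries a methoxy group and one hydrogen, and a double bond joins it to C3. C3 is bonded to the methylene carbon C8, and C8 holds B7, which bears two methoxy groups. The second molecule is fluoroacetaldehyde: C2 is its carbonyl carbon, double-bonded to O4, and C2 also carries one hydrogen and a fluoromethyl group.

And on the right? You see one molecule, built from all the atoms of both partners. Which bonds are new? Two: C9-C2 joins the carbon skeletons, and B7-O4 joins boron to the oxygen of the former carbonyl group. Which bond is gone? C8-B7 breaks, and boron passes from C8 to O4. On this side C3-C8 is drawn double, while C9-C3 and O4-C2 are drawn single. C8 is now the methylene end of a vinyl group on C9. C9 and C2 are both stereocentres, each with its configuration drawn, and B7 has three oxygens around it and no carbon.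

Reaction energies are differences between the separate, relaxed molecules of the two sides; all energies are electronic energies in the gas phase; only the level of the energy changes: the geometries are those of B3LYP-D3(BJ)/def2-SVP. This step's reaction energy reads -45.4 kcal/mol at B3LYP-D3(BJ)/def2-SVP and -43.4 kcal/mol at ωB97M-V/def2-TZVP: a shift of +2.0 kcal/mol. Within the class, over 98 counted steps, the median shift is +2.0 kcal/mol and eight of ten fall between +0.6 kcal/mol and +2.9 kcal/mol; this step, one of those counted, lies inside that span. On a further step of the class, the class's rule gives its reaction energy at ωB97M-V/def2-TZVP as the one at B3LYP-D3(BJ)/def2-SVP plus 2.0 kcal/mol, give or take 1.4 kcal/mol, as far as that span reaches from the median; such a margin covers the move from one level to the other and says nothing of the error left at the second. Worked on this step, -45.4 kcal/mol plus 2.0 kcal/mol makes -43.4 kcal/mol: the value at ωB97M-V/def2-TZVP, to the tenth.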